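As drawn, `[H]/N=[CH:5]/[C:2](=C)C.N[NH2:1]>>C=[CH:2]C.[H]/N=[CH:5]/[NH:1]N` has on its left a carbon-carbon single bond, C2-C5, between two unsaturated carbons: C5 carries one hydrogen and a double bond to an imine nitrogen with a hydrogen of its own, and C2 carries a methyl group and a double bond to a methylene end. Sorted by what happens to the bonds, this step stands with steps that start from two molecules, from a public data set, recomputed at one level, in which likewise a carbon-hydrogen bond forms, a carbon-nitrogen bond forms, a carbon-carbon bond breaks and a hydrogen-nitrogen bond breaks. In the steps of one class the same bonds change and the same ones share an atom; the members have at most 10 non-hydrogen atoms.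

The imine holds four carbons and one nitrogen. Its partner is hydrazine, two nitrogens joined by a single bond, and the reacting nitrogen N1 bears H1, a second hydrogen and an amino group. C2-C5 breaks in the imine and N1-H1 breaks in hydrazine, while C5-N1 forms between the two molecules and C2-H1 forms at the alkene carbon. At the saddle point the reacting atoms C2, C5, N1 and H1 form a ring of four atoms. One product is propene, in which C2 bears the former H1 in place of C5. The other is an open chain in which C5 bears N1 in place of C2, and N1 bears one hydrogen and the amino group.

In this class two molecules meet at the saddle point; its barriers here are measured from the separated molecules, at B3LYP-D3(BJ)/def2-SVP, gas phase, on that level's own geometries and harmonic frequencies. At absolute zero the vibrations still hold energy, the zero-point energy; its change up to the saddle point corrects the electronic barrier. For this step the calculation gives 63.8 kcal/mol in electronic energy and 62.8 kcal/mol with zero-point energy: its correction is -1.0 kcal/mol. The class is counted over 88 steps: their median correction is -1.9 kcal/mol, and four in five of them fall between -2.9 kcal/mol and -0.5 kcal/mol; the step told here lies inside that range. An estimate for a further step of the class: its electronic barrier with 1.9 kcal/mol taken off, give or take 1.4 kcal/mol; at least four counted steps in five bear that out. Tried on this step: 63.8 kcal/mol with 1.9 kcal/mol taken off comes to 61.9 kcal/mol; the calculation gives 62.8 kcal/mol: 0.9 kcal/mol off, inside the margin. This step's electronic barrier is better taken from ωB97M-V/def2-TZVP, which on the same geometries gives 71.1 kcal/mol.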